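`CO[C:8]1=[CH:11][C@@H:4]2[O:5][C:2](=O)[C@H:9]1[C:3](C)=[C:6]2C=O`

I start with the drawing. C8 carries a methoxy group and C3 carries a methyl group. C6 carries an aldehyde group. C4 and C9 are the bridgehead carbons, tied by three bridges: C11 and C8, C6 and C3, O5 and C2. C2 also carries a carbonyl oxygen. C8 and C11 share a double bond, and so do C3 and C6.

I write the step out: `CO[C:8]1=[CH:11][C@@H:4]2[O:5][C:2](=O)[C@H:9]1[C:3](C)=[C:6]2C=O>>CO[c:8]1[cH:11][cH:4][c:6](C=O)[c:3](C)[cH:9]1.O=[C:2]=[O:5]`

The step drawn here, read from left to right, is a retro-Diels-Alder loss of carbon dioxide from the bicyclic adduct of a 2-pyrone and an alkyne.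

Two bonds must break: C9-C2 and C4-O5. C2 and O5 leave as carbon dioxide. The six-membered carbon ring ends as a benzene ring with the methoxy, methyl and aldehyde groups on it.

How hard should that be? The forecaster reasoned that the reactant held the geometry the fragmentation needs. It reasoned that the methoxy group on C8 would support positive character at C4. It reasoned that the aldehyde group on C6 would polarize C9-C2. Against this, breaking two sigma bonds should cost energy while only part of the ring's stabilization would be in place at the saddle point. For the overall energy, the forecaster reasoned that carbon dioxide and the new benzene ring would both put the products below the reactant.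

Now I need a number. Barriers are counted from the reactant at its lowest located minimum; unless something else is named they are given in electronic energy, in the gas phase, at ωB97M-V/def2-TZVP//B3LYP-D3(BJ)/def2-SVP. The calculation arrives at a barrier in electronic energy above the reactant at its lowest located minimum at ωB97M-V/def2-TZVP//B3LYP-D3(BJ)/def2-SVP in the gas phase that comes to 18.5 kcal/mol. The blind forecast of 27.0 kcal/mol for the barrier in electronic energy above the reactant at its lowest located minimum at ωB97M-V/def2-TZVP//B3LYP-D3(BJ)/def2-SVP in the gas phase came out 8.5 kcal/mol too high.

Next I move the zero. The path has a starting point of its own, and from there I get a barrier in electronic energy above the minimum at the reactant end of the path at ωB97M-V/def2-TZVP//B3LYP-D3(BJ)/def2-SVP in the gas phase that comes to 16.7 kcal/mol.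

Now I change the method. Keeping the structures of the saddle point and of the minima on both sides as B3LYP-D3(BJ)/def2-SVP gave them, the barrier in electronic energy above the reactant at its lowest located minimum in the gas phase is 13.6 kcal/mol at B3LYP-D3(BJ)/def2-SVP, 12.9 kcal/mol at B3LYP-D3(BJ)/6-31G(d), 19.4 kcal/mol at M06-2X/def2-TZVP, 17.2 kcal/mol at ωB97X-D/6-311+G(d,p) and 18.5 kcal/mol at ωB97M-V/def2-TZVP. I take each shift on its own now. Going from B3LYP-D3(BJ)/def2-SVP to M06-2X/def2-TZVP//B3LYP-D3(BJ)/def2-SVP, in electronic energy in the gas phase, raises the barrier, counted from the reactant at its lowest located minimum, by 5.8 kcal/mol. The next method is a separate case: going from B3LYP-D3(BJ)/def2-SVP to ωB97X-D/6-311+G(d,p)//B3LYP-D3(BJ)/def2-SVP, in electronic energy in the gas phase, raises the barrier, counted from the reactant at its lowest located minimum, by 3.6 kcal/mol. One method remains: going from B3LYP-D3(BJ)/def2-SVP to B3LYP-D3(BJ)/6-31G(d)//B3LYP-D3(BJ)/def2-SVP, in electronic energy in the gas phase, moves the barrier, counted from the reactant at its lowest located minimum, by 0.7 kcal/mol, which counts as about the same.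

Last I change the medium. I pair the two continuum models of each solvent. Going from the gas phase to a conductor-like polarizable continuum model of acetonitrile at B3LYP-D3(BJ)/def2-SVP, in electronic energy, lowers the barrier, counted from the reactant at its lowest located minimum, by 1.4 kcal/mol, and going from the gas phase to the SMD (solvation model based on density) continuum model of acetonitrile at B3LYP-D3(BJ)/def2-SVP, in electronic energy, lowers the barrier, counted from the reactant at its lowest located minimum, by 1.2 kcal/mol. Going from the gas phase to a conductor-like polarizable continuum model of toluene at B3LYP-D3(BJ)/def2-SVP, in electronic energy, moves the barrier, counted from the reactant at its lowest located minimum, by 0.7 kcal/mol, which counts as about the same, and going from the gas phase to the SMD (solvation model based on density) continuum model of toluene at B3LYP-D3(BJ)/def2-SVP, in electronic energy, moves the barrier, counted from the reactant at its lowest located minimum, by 0.5 kcal/mol, which counts as about the same.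

Now I ask where the step leads. The path ends with a reaction energy of -45.2 kcal/mol in electronic energy between the minima at the two ends of the path at ωB97M-V/def2-TZVP//B3LYP-D3(BJ)/def2-SVP in the gas phase. The geometry's own method gives a reaction energy of -49.8 kcal/mol in electronic energy between the minima at the two ends of the path at B3LYP-D3(BJ)/def2-SVP in the gas phase. I also have a reaction energy of -40.0 kcal/mol in electronic energy between the separate, relaxed molecules of the two sides at ωB97M-V/def2-TZVP//B3LYP-D3(BJ)/def2-SVP in the gas phase. The blind forecast of -50.0 kcal/mol for the reaction energy in electronic energy between the separate, relaxed molecules of the two sides at ωB97M-V/def2-TZVP//B3LYP-D3(BJ)/def2-SVP in the gas phase came out 10.0 kcal/mol too low.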